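The four-membered ring of `CC(=O)c1ccc([C@:8]2(C)[CH2:7][C:6](=O)[O:9]2)cc1` is built from C8, C7, C6 and O9. C8 carries a methyl group and an aryl ring, and it is bonded to the ring oxygen O9 and to the methylene carbon C7. The aryl ring is bonded directly to C8, so C8 is a benzylic carbon, and it holds no hydrogen. The ring bears an acetyl group in the para position, outside the four-membered ring and at a distance from every reacting atom. C7 is joined to the carbonyl carbon C6, and C6 closes the ring through O9. As drawn, C8 is a stereocentre; in the alkene `C=C(C)c1ccc(C(C)=O)cc1` it is a stereocentre no longer.

As drawn, from left to right, this step is a loss of carbon dioxide from a beta-lactone ([2+2] cycloreversion to an alkene).

Two ring bonds break, C7-C6 and C8-O9. C7-C8 rises to a double bond, which leaves C7 as a terminal methylene and keeps the methyl group and the aryl ring together on C8. O9-C6 rises to a double bond, and C6 departs with both oxygens as `O=C=O`.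

From the structures alone, one would expect the two ring bonds to differ. The forecaster reasoned that C8-O9 would stretch first, because positive charge building at C8 should be stabilised by the methyl group and the aryl ring. The departing oxygen should accept negative charge well. The forecaster reasoned that the para acetyl group would counteract this stabilisation without changing the sense of the asynchrony. C7-C6 was expected to break later. The forecaster pictured the ring opening into a stretched, zwitterion-like geometry as the new double bond formed. The forecaster judged that the carbon-oxygen bond would be largely broken at the transition state, while the carbon-carbon bond would only be beginning to cleave. That transition state should be central. The two cleavages should be staggered within one stage, with a single transition state and no intermediate. For the height of the barrier, the forecaster argued that the cost of breaking two sigma bonds would be offset by the four-membered ring and by the substitution at C8.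

The path can now be followed from the reactant end. Energies are given in electronic energy at B3LYP-D3(BJ)/def2-SVP in the gas phase, unless something else is named, and a barrier is counted from the minimum at the reactant end of the path. Bond orders are Wiberg bond orders in the IAO basis.

Where on the path does the energy reach its top? The transition state lies at 55% of the stretch of the path in which the bonds change. What do the two ring bonds look like at that saddle point? At 55% of the stretch of the path in which the bonds change the electronic energy at B3LYP-D3(BJ)/def2-SVP in the gas phase is 32.6 kcal/mol above the minimum at the reactant end of the path, with C7-C6 at 1.73 Å (bond order 0.63), C8-O9 at 2.23 Å (0.15). For the climb to this point the calculation gives a barrier in electronic energy above the minimum at the reactant end of the path at B3LYP-D3(BJ)/def2-SVP in the gas phase that comes to 32.6 kcal/mol. Beside it stands a barrier in electronic energy above the minimum at the reactant end of the path at ωB97M-V/def2-TZVP//B3LYP-D3(BJ)/def2-SVP in the gas phase that comes to 38.5 kcal/mol. On the height of the climb: the blind forecast of 38.0 kcal/mol for the barrier in electronic energy above the minimum at the reactant end of the path at B3LYP-D3(BJ)/def2-SVP in the gas phase lies 5.4 kcal/mol over the calculated value. The blind forecast that the transition state would be central holds: judged by how far the bond changes have come, the transition state is central.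

How do the two breaking bonds stand against each other at the saddle point? C8-O9 is further along than C7-C6 at the transition state. Do they change together or one after the other, and how widely are they spaced along the path? C8-O9 is half changed at 37% of the stretch of the path in which the bonds change, and C7-C6 is half changed at 63% of that stretch. As for the sequence, the blind forecast that C8-O9 would change before C7-C6 along the path holds: along the path C8-O9 changes before C7-C6. The forecast that the path would run in one stage holds: along the path the bonds change in one stage.

Beyond the saddle point the same two ring bonds remain the thing to look at, now on the descent. At 97% of the stretch of the path in which the bonds change the electronic energy at B3LYP-D3(BJ)/def2-SVP in the gas phase is 7.9 kcal/mol above the minimum at the reactant end of the path, with C7-C6 at 2.23 Å (bond order 0.10), C8-O9 at 2.47 Å (0.01). The point at 97% of that stretch is not the path's end: its energy stands 22.1 kcal/mol above the minimum at the product end of the path. The step has a -14.2 kcal/mol reaction energy in electronic energy between the minima at the two ends of the path at B3LYP-D3(BJ)/def2-SVP in the gas phase.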